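In `O=C(C(F)(F)F)[C:1]#[N+:7][S-:6].C1COC([C:2]#[N:5])O1>>O=C(C(F)(F)F)[c:1]1[n:7][s:6][c:2](C2OCCO2)[n:5]1`, the bonds to be made are C1-N5 and S6-C2, and the bonds to be unmade in part are the drawn triple bonds C1-N7 and N5-C2, whose atoms stay bonded. As drawn, from left to right, this step is a 1,3-dipolar cycloaddition of a nitrile sulfide to a nitrile.

In the nitrile sulfide, the reacting unit is the chain of C1, N7 and S6. C1 is joined to N7 by a triple bond, and N7 is joined to S6 by a single bond. N7 carries the formal positive charge, and S6, which has N7 as its one neighbour, carries the formal negative charge. Beyond N7, C1 bears one substituent, a ketone carbonyl group whose carbon also holds a trifluoromethyl group.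

In the nitrile, C2 and N5 are the two atoms of the cyano group, joined by a triple bond. N5 has C2 as its one neighbour. C2 is attached to a carbon of a saturated five-membered ring, made up of two oxygens, two methylene carbons and that one carbon, which stands between the two oxygens and carries a hydrogen. This ring stays as drawn from reactant to product.

The labels fix the pairing of the ends: C1 meets N5 and S6 meets C2, so the carbon end of the nitrile sulfide takes the nitrogen of the nitrile, and the sulfur end takes its carbon.

The product, `O=C([c:1]1[n:7][s:6][c:2](C2OCCO2)[n:5]1)C(F)(F)F`, has one new five-membered ring, running through C1, N7, S6, C2 and N5 and closing back on C1, and it bears no formal charges. In that ring C1 holds the ketone carbonyl group and C2 holds the saturated ring with its two oxygens.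

Both barriers count from the separated molecules, at B3LYP-D3(BJ)/def2-SVP in the gas phase, with geometries and harmonic frequencies of that level; in this class two molecules meet at the saddle point. Added here is the change in zero-point energy, the energy that a molecule's vibrations keep even at absolute zero. A correction of +0.7 kcal/mol leads from 2.3 kcal/mol in electronic energy to 3.0 kcal/mol with zero-point energy. In the 30 reactions counted for this class the median correction is +0.9 kcal/mol, four in five from +0.6 kcal/mol to +1.3 kcal/mol. What to try on a further reaction of the class: add 0.9 kcal/mol, allow a margin of 0.4 kcal/mol; at least four cases in five stayed inside that. Here: 2.3 kcal/mol plus 0.9 kcal/mol makes 3.2 kcal/mol, against 3.0 kcal/mol computed: 0.2 kcal/mol apart, inside the margin.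

How often such an estimate holds was counted on some computed cases of the class; for further cases it may hold less often.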